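A: The forecaster thought, on seeing `O=C(NO)C1CO1`, that a three-membered ring and an amide bond would have to give at once. The labelled reaction is `O[NH:2][C:3](=[O:1])[CH:9]1[O:7][CH2:8]1>>O[NH:2][CH:9]=[C:3]=[O:1].[O:7]=[CH2:8]`.

B: Let me read the drawing. C9 is a ring carbon, bonded to O7 and C8 in the epoxide and to the carbonyl carbon C3 outside it. N2 sits on C3 and bears the hydroxyl group.

A: Yes. Between reactant and products C9-C8 breaks and C9-O7 breaks, and O7 and C8 are found in `C=O`. N2-C3 breaks and C9-N2 forms, which gives `O=C=CNO`.

B: What did the forecaster make of the cost?

A: The forecaster reasoned that the nitrogen shift from C3 to C9 would demand a tight arrangement. It reasoned that C9 would hold O7, C8 and N2 weakly at once. The forecaster expected the opening ring to give some relief, and it expected the nitrogen lone pair to help by pushing into C9. On balance it expected a costly step.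

B: And the look of the saddle point?

A: The forecaster judged that the products would lie above the reactant, because strong bonds would be traded for weaker cumulated ones. It inferred that the transition state should therefore look like the products. The forecaster pictured the ring as essentially open, with C9-N2 shortened and C9-O7 stretched to about equal lengths.

B: Then the geometry, ahead of any energy.

A: The calculation gives C9-N2 at 1.77 Å and N2-C3 at 1.51 Å and C9-C8 at 1.82 Å and C9-O7 at 2.24 Å at the transition state.

B: And in bond orders? Say what they mean here.

A: For the definitions, charges are IAO charges and bond orders are Wiberg bond orders in the IAO basis, at B3LYP-D3(BJ)/def2-SVP on the data set's geometries. The calculation gives C9-N2 with a bond order of 0.57 at the transition state and C9-O7 with a bond order of 0.23. Within the ring, the bond order of C9-O7 at the transition state, 0.23, is smaller than that of C9-C8, 0.55.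

B: How far has each bond come?

A: On the ring oxygen bond and the new nitrogen bond: C9-O7 stands at 76% of its change in bond order at the transition state, and C9-N2 stands at 55% of its change in bond order. On the other two: N2-C3 stands at 36% of its change in bond order, and C9-C8 stands at 43% of its change in bond order. Over all of them, on average the four forming and breaking bonds stand at 53% of their change in bond order.

B: Now the energies. Under which convention?

A: Here, unless something else is named, an energy here is an electronic energy at B3LYP-D3/TZVP in the gas phase, and a barrier is counted from the reactant as the data set optimised it on its own. The energies are the RGD1 data set's own, at B3LYP-D3/TZVP; the set assigned the saddle point to this reaction with a trained classifier and reports no path followed from it at a DFT level; bond orders and charges are ours, at B3LYP-D3(BJ)/def2-SVP on the data set's geometries. The calculation gives a barrier of 73.3 kcal/mol in electronic energy at B3LYP-D3/TZVP in the gas phase (above the reactant as the data set optimised it on its own).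

B: And the two sides against each other?

A: The calculation gives a reaction energy of 23.6 kcal/mol in electronic energy at B3LYP-D3/TZVP in the gas phase (between the molecules of the two sides, each as the data set optimised it on its own). For the back reaction it gives a reverse barrier of 49.7 kcal/mol in electronic energy at B3LYP-D3/TZVP in the gas phase (above the separate products, each as the data set optimised it on its own).

B: Go through the guesses one by one. The height?

A: On the height, the blind forecast of 58.0 kcal/mol for the barrier in electronic energy at B3LYP-D3/TZVP in the gas phase (above the reactant as the data set optimised it on its own) came out 15.3 kcal/mol too low.

B: The position of the saddle point?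

A: On that, the blind forecast that the transition state would be late does not hold: this is a central transition state.

B: The two lengths?

A: For the new bond to nitrogen, the blind forecast of 2.05 Å for C9-N2 at the transition state came out 0.28 Å too long. For the ring bond to oxygen, the forecast of 2.00 Å for C9-O7 came out 0.24 Å too short.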